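`C/[N+:5]([CH2-:3])=[CH:7]/[C:1](C)=O.CS[C:6]#[CH:9]`

One group changes, and only one: the group on C7 is acetyl in one member and 4-fluorophenyl in the other. You can see the acetyl reaction as drawn in `C/[N+:5]([CH2-:3])=[CH:7]/[C:1](C)=O.CS[C:6]#[CH:9]>>CS[C:6]1=[CH:9][CH2:3][N:5](C)[C@@H:7]1[C:1](C)=O`, and the 4-fluorophenyl partner is `[CH2-:3]/[N+:5](C)=[CH:7]\c1ccc(F)cc1`. Everything else, including the alkyne `[CH:9]#[C:6]SC`, stays the same. Read the drawing with me. N5 carries the negatively charged methylene end C3 and is doubly bonded to C7. C6 holds the sulfur, and C9 is the terminal carbon. Two bonds form, C7-C6 and C3-C9, and a ring of five atoms closes. Where does the changed group sit? Directly on C7, an atom that gains a bond. That leaves you two questions. What happens to the barrier, and what happens at each transition state?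

For the energies, the level is ωB97M-V/def2-TZVP//B3LYP-D3(BJ)/def2-SVP in the gas phase, the energies are given in electronic energy and a barrier is counted from the separated molecules, unless something else is named. In the calculation, going from the acetyl member to the 4-fluorophenyl member lowers the barrier in electronic energy above the separated molecules at ωB97M-V/def2-TZVP//B3LYP-D3(BJ)/def2-SVP in the gas phase by 4.6 kcal/mol, from 3.1 kcal/mol to -1.5 kcal/mol. For a second reading of the same pair, the barrier in electronic energy above the separated molecules at B3LYP-D3(BJ)/def2-SVP in the gas phase for the acetyl member, -1.2 kcal/mol, is higher than that for the 4-fluorophenyl member, -4.2 kcal/mol.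

Now to the transition states. By bond order is meant the Wiberg bond order in the IAO basis, by charge the IAO charge, at B3LYP-D3(BJ)/def2-SVP. As for their position on the path, the transition state is early in both members. The group stands on C7. The bond to ask about now is C7-C6. How far has it come in each member? For that bond, the two members are about the same in the share of its change in bond order that C7-C6 has made and the charge on C9, all at the transition state. Then you turn to the other new bond, C3-C9. How far has it come? Set side by side, the share of its change in bond order that C3-C9 has made at the transition state of the 4-fluorophenyl member, 22%, is smaller than that at the transition state of the acetyl member, 28%.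

What about the charge on C7 itself? At that atom, the charge on C7 at the transition state of the acetyl member, -0.20 e, is more negative than that at the transition state of the 4-fluorophenyl member, -0.14 e. On the alkyne carbon C6, the two transition states show a charge of -0.23 e on C6 at the transition state of the acetyl member and a charge of -0.25 e on C6 at the transition state of the 4-fluorophenyl member. Where does each path end? Comparing the relaxed products with their starting molecules, you find that the reaction energy in electronic energy between the separate, relaxed molecules of the two sides at ωB97M-V/def2-TZVP//B3LYP-D3(BJ)/def2-SVP in the gas phase for the 4-fluorophenyl member, -88.8 kcal/mol, is lower than that for the acetyl member, -73.0 kcal/mol.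

Now C3, the methylene end that takes up the new bond to C9. What charge does it carry? On this carbon, the charge on C3 at the transition state of the acetyl member, -0.20 e, is more positive than that at the transition state of the 4-fluorophenyl member, -0.27 e. Does the charge on C3 go along with the barrier here? In this pair the lower barrier in electronic energy above the separated molecules at ωB97M-V/def2-TZVP//B3LYP-D3(BJ)/def2-SVP in the gas phase goes with the more negative charge on C3 at the transition state.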